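How high is the barrier when two aromatic rings, joined by one bond, pass through their common plane? The drawings set the problem: `C(N(c1nc[c:6]([c:2](-[n:1]2[c:4]([CH3:7])nc[cH:5]2)[n:8]1)[N+:3](=O)[O-])C)c1ccccc1`, case A, and `[cH:16]1[c:13](-[n:12]2[n:9]nc([c:17]2[NH2:15])-c2nc(no2)-c2sccc2)[c:14](c(C)cc1)[CH3:10]`, case B. In each the step is the passage of two joined aromatic rings through one plane. In both drawings the axis runs from a ring nitrogen of a five-membered ring to a carbon of a six-membered ring. The rings themselves differ: case A joins an imidazole to a pyrimidine, and case B joins a triazole to a benzene ring. The source of the energies and geometries is OrbMol v2, a neural network potential. Each path starts at one minimum, crosses one saddle point and ends at a second minimum, with every bond kept. These molecules differ in more than the groups beside the axis. In case A, the pyrimidine carbon between the two ring nitrogens carries an amino nitrogen, and that nitrogen bears a methyl group and a benzyl group. In case B, the triazole holds three nitrogens in a row, and the carbon bonded to C17 carries an oxadiazole ring, which in turn bears a thiophene ring; a second methyl group sits on the benzene carbon bonded to C14.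

The imidazole ring holds its second nitrogen one atom away from N1, bonded to C4. Around N1-C2 of case A, C5 bears a hydrogen, C4 bears a methyl group, N8 is bare and C6 bears a nitro group. At the transition state C4 of case A faces N8 and C5 faces C6. The twist about N1-C2 of case A reads 12° at the transition state, against about 40° in the first minimum and about 35° in the second minimum. Where C4 of case A passes N8, H7···N8 closes to 2.61 Å at the saddle point. C6-N3 of case A turns as well on the way.

The same three points serve for the second path. Of the four atoms beside the axis of case B, C14 bears a methyl group, C16 bears a hydrogen, C17 bears an amino group and N9 is bare. In the flat form of case B C17 lines up with C16, and N9 with C14. In the first minimum the twist about N12-C13 of case B is about 70°, at the transition state 5°, in the second minimum about 65°. At the transition state the dihedral angle C17-N12-C13-C14 of case B comes to 175°. At the saddle point, where C17 of case B meets C16, H15···H16 is down to 1.83 Å. On the edge where N9 of case B faces C14, the closest contact at the saddle point is N9···H10 at 2.37 Å. The angle N12-C13-C16 of case B is 118° at all three points. N12-C13 of case B goes from 1.43 Å in the first minimum to 1.44 Å at the saddle and to 1.43 Å in the second minimum.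

The energies come next, read along each path. Gas-phase electronic energy is meant, measured from the first minimum. The first path contains a climb of 5.0 kcal/mol to the saddle point for case A, and the second path contains a saddle point 11.5 kcal/mol above the start for case B. One starting conformer of each molecule was followed. The end points then complete each profile. The second minimum of case A sits 1.5 kcal/mol above the first. The potential aims to copy ωB97M-V with def2-TZVPD. The end minus the start of case B is 0.0 kcal/mol, too little to call one the lower. Each molecule has one located transition state here, and more may exist. Set side by side, the two paths give the answer to the opening question. Case A passes over a barrier 6.5 kcal/mol lower than that of case B.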